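The ring of atoms in which the bonds change closes on the right-hand side of this reaction: `Cl[C:1]#[N+:8][N-:3]c1ccccc1.c1cc([C:5]#[CH:6])ccn1>>Cl[c:1]1[n:8][n:3](-c2ccccc2)[cH:6][c:5]1-c1ccncc1`

The step drawn here, read from left to right, is a 1,3-dipolar cycloaddition of a nitrile imine to an alkyne.

Which molecules stand on the two sides? On the left is the nitrile imine `Cl[C:1]#[N+:8][N-:3]c1ccccc1`, with a triple bond drawn between C1 and N8, the positive formal charge on N8 and the negative one on N3. Beside it is the alkyne `[CH:6]#[C:5]c1ccncc1`, an ethynylpyridine with its triple bond between C5 and C6. On the right is one molecule, the pyrazole `Clc1nn(-c2ccccc2)cc1-c1ccncc1`, drawn with no formal charges.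

Which atoms make up the ring? There are five: C1, N8 and N3 come from the nitrile imine, and C5 and C6 come from the alkyne.

What sits at these atoms? C1 carries a chlorine atom and N3 a phenyl group. C5 carries the pyridine ring, joined through the carbon across that ring from its nitrogen, and C6 is the alkyne's terminal carbon, with one hydrogen.

Which bonds are new on the product side? Two bonds form. C1-C5 joins the chlorine-bearing carbon to the pyridine-bearing alkyne carbon, and N3-C6 joins the phenyl-bearing nitrogen to the terminal alkyne carbon.

Which bonds are gone? No bond breaks. C1-N8 and C5-C6, drawn triple on the left, are ring bonds of the pyrazole on the right.

Throughout this class two molecules become one; for both reaction energies the reactant side's energy is taken off the product side's: a difference between the separate, relaxed molecules of the two sides; the level is B3LYP-D3(BJ)/def2-SVP in the gas phase, for geometries and harmonic frequencies too.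

In electronic energy the reaction energy is -113.5 kcal/mol, with zero-point energy -108.2 kcal/mol: this step's correction comes to +5.3 kcal/mol.

Zero-point energy is what vibrations hold even at absolute zero; two molecules end as one, so free motion has turned into further vibrations, and the product side holds more zero-point energy.

Over 22,029 computed steps of every class in which two molecules become one (up to 28 non-hydrogen atoms), +4.5 kcal/mol is the median correction, and from +3.4 kcal/mol to +5.6 kcal/mol lie four in five; without a class to go by, the estimate is the electronic reaction energy plus 4.5 kcal/mol, give or take 1.1 kcal/mol. That count is mostly of cycloadditions, though, and a whole class of any kind can lie outside its margin.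

Narrowed to this class (384 counted steps) the median correction is +5.8 kcal/mol and four in five fall between +5.3 kcal/mol and +7.0 kcal/mol; this step lies at the lower end of that range.

For a further step of the class: add 5.8 kcal/mol to its electronic reaction energy to obtain the one with zero-point energy; margin 1.2 kcal/mol (how far that range reaches from its median); the two margins come from how far the corrections scatter; the error of the level itself is in neither.

On this step, by the count of molecules alone, -113.5 kcal/mol plus 4.5 kcal/mol gives -109.0 kcal/mol, 0.8 kcal/mol from the computed -108.2 kcal/mol: inside the count's margin of 1.1 kcal/mol.

By the class's rule the estimate is -113.5 kcal/mol plus 5.8 kcal/mol, or -107.7 kcal/mol: a gap of 0.5 kcal/mol to the computed -108.2 kcal/mol, inside that rule's margin of 1.2 kcal/mol; here the class's rule comes nearer.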